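The groups to look at sit at both ends of the nitrile imine in `C[Si](C)(C)C[C:6]#[N+:2][N-:3][CH:4]=[C:9](C)[CH3:7]>>C[Si](C)(C)C/[CH:6]=[N:2]/[N:3]=[CH:4]\[C:9](C)=[CH2:7]`: a trimethylsilylmethyl group on C6, and on N3 a vinyl group whose far carbon, C9, bears two methyl groups.

The step drawn here, read from left to right, is a [1,6] shift of hydrogen from a methyl group, cis to the dipole on the far carbon of the vinyl group, to the nitrile carbon of an N-vinyl nitrile imine, giving an azine.

This shift is one of two rival steps of this nitrile imine, and this calculation does not show it to beat the other, ring closure to a 4H-pyrazole.

On the left stands `C[C:9]([CH3:7])=[CH:4][N-:3][N+:2]#[C:6]C[Si](C)(C)C`, a neutral molecule drawn with a formal plus charge on N2 and a formal minus charge on N3. C6 has no hydrogen on this side. C7 is the carbon of the methyl group that gives up a hydrogen, and H7 is that hydrogen. The silicon stands one carbon away from C6.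

On the right stands `[CH2:7]=[C:9](C)/[CH:4]=[N:3]\[N:2]=[CH:6]\C[Si](C)(C)C`, the azine, drawn with no formal charges at all. The new bond on this side is H7-C6, and the bond that is gone is H7-C7. The drawing also rewrites the chain between these two carbons. C7-C9 rises to a double bond, and C7 is a methylene end on the right. C9-C4 drops to a single bond. C4-N3 rises to a double bond. N2-C6 is drawn triple on the left and double on the right.

The level is B3LYP-D3(BJ)/def2-SVP in the gas phase, for geometries and harmonic frequencies too; the two reaction energies told here are taken between the reactant and the product, each at its lowest located minimum, as the product side's energy less the reactant side's; throughout this class one molecule becomes another.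

The correction of this step is +0.7 kcal/mol: its reaction energy is -16.1 kcal/mol in electronic energy and -15.4 kcal/mol with zero-point energy.

Zero-point energy is what vibrations hold even at absolute zero, and the correction is its change from the reactant side to the product side; no molecule is gained or lost here, so the correction reflects stiffer or softer vibrations, not more or fewer of them.

Class aside, over 17,607 computed steps in which one molecule becomes another, none larger than 26 non-hydrogen atoms, the correction has a median of 0.0 kcal/mol, and four in five lie between -0.9 kcal/mol and +1.9 kcal/mol; for a step whose class is not counted, that gives the rule by the count of molecules: the electronic reaction energy as it stands, margin 1.9 kcal/mol.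

For the 99 steps counted in this class alone the correction has a median of +0.7 kcal/mol and spans +0.3 kcal/mol to +1.0 kcal/mol in four cases of five; the step told here stands inside that range.

For a further step of the class: add 0.7 kcal/mol to its electronic reaction energy to obtain the one with zero-point energy; margin 0.4 kcal/mol, and at least four in five of the counted corrections lie that near the median; the margins told here describe the correction's spread, not the reaction energy's accuracy; this class's margin exceeds half of its median correction (0.4 kcal/mol against 0.7 kcal/mol): four in five counted steps are corrected the same way, by anything from +0.3 kcal/mol to +1.0 kcal/mol, so the class's rule gives the sign rather than the amount.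

Here the rule by the count of molecules leaves -16.1 kcal/mol as it stands, and the calculation gives -15.4 kcal/mol: a gap of 0.7 kcal/mol, inside that rule's margin of 1.9 kcal/mol.

The class's rule on this step: -16.1 kcal/mol plus 0.7 kcal/mol gives -15.4 kcal/mol, which is the computed value to the tenth; the nearer estimate is the class's.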